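Student: What does "the barrier" of this hydrogen shift mean, when one saddle point can be quoted with several numbers?

Start with the structures as drawn. The reactant `Cl[C:1](=[CH2:7])/[CH:9]=[CH:5]\[CH3:6]` is a chain of five carbons. C1 carries the chlorine and a double bond to the methylene end C7. C1 is joined to C9, C9 is doubly bonded to C5, and C5 carries the methyl carbon C6, which holds H6. The product is `Cl/[C:1]([CH3:7])=[CH:9]/[CH:5]=[CH2:6]`. Comparing the two drawings, H6-C6 breaks and H6-C7 forms. C6-C5 rises to a double bond, and C9-C1 rises to a double bond. C5-C9 drops to a single bond, and C1-C7 drops to a single bond. Counted round, C6, C5, C9, C1, C7 and H6 make a ring of six atoms while the hydrogen is passed across.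

What would one expect without a computer? The forecaster reasoned that a partly broken bond to hydrogen and a partly made one should cost a good deal of energy. It thought that the chlorine, standing on a carbon that neither gives nor receives the hydrogen, would disturb the barrier only slightly. The barrier was therefore expected to lie close to that of the unsubstituted diene. For the reaction energy, the forecaster argued that chlorine and methyl on one trisubstituted double bond should stabilise the product slightly, while the new terminal vinyl group should cost a little. It concluded that the balance would tip mildly toward the product.

Now a convention is needed: energies are given in electronic energy at ωB97M-V/def2-TZVP//B3LYP-D3(BJ)/def2-SVP in the gas phase, unless something else is named, and a barrier is counted from the reactant at its lowest located minimum. With that zero, the calculation gives a barrier of 35.6 kcal/mol in electronic energy above the reactant at its lowest located minimum at ωB97M-V/def2-TZVP//B3LYP-D3(BJ)/def2-SVP in the gas phase. On the height of the climb, the blind forecast of 38.0 kcal/mol for the barrier in electronic energy above the reactant at its lowest located minimum at ωB97M-V/def2-TZVP//B3LYP-D3(BJ)/def2-SVP in the gas phase came out 2.4 kcal/mol too high. For the two sides of the step the calculation gives a reaction energy of -4.8 kcal/mol in electronic energy between the separate, relaxed molecules of the two sides at ωB97M-V/def2-TZVP//B3LYP-D3(BJ)/def2-SVP in the gas phase. On that quantity, the blind forecast of -2.0 kcal/mol for the reaction energy in electronic energy between the separate, relaxed molecules of the two sides at ωB97M-V/def2-TZVP//B3LYP-D3(BJ)/def2-SVP in the gas phase came out 2.8 kcal/mol too high.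

The starting point of the count is the next thing to vary. Counted from where the path itself ends on the reactant side, the calculation gives a barrier of 37.2 kcal/mol in electronic energy above the minimum at the reactant end of the path at ωB97M-V/def2-TZVP//B3LYP-D3(BJ)/def2-SVP in the gas phase.

Then the level of theory, with the geometry kept as it is: the same saddle point gives a barrier in electronic energy above the reactant at its lowest located minimum in the gas phase of 33.1 kcal/mol at B3LYP-D3(BJ)/def2-SVP, 35.2 kcal/mol at M06-2X/def2-SVP, 34.5 kcal/mol at ωB97X-D/def2-SVP, 35.1 kcal/mol at ωB97X-D/def2-TZVP and 35.6 kcal/mol at ωB97M-V/def2-TZVP. Against the geometry's own level, going from B3LYP-D3(BJ)/def2-SVP to M06-2X/def2-SVP//B3LYP-D3(BJ)/def2-SVP, in electronic energy in the gas phase, raises the barrier by 2.0 kcal/mol. Likewise, going from B3LYP-D3(BJ)/def2-SVP to ωB97X-D/def2-SVP//B3LYP-D3(BJ)/def2-SVP, in electronic energy in the gas phase, raises the barrier by 1.4 kcal/mol, and going from B3LYP-D3(BJ)/def2-SVP to ωB97X-D/def2-TZVP//B3LYP-D3(BJ)/def2-SVP, in electronic energy in the gas phase, raises the barrier by 1.9 kcal/mol.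

The medium comes at the end. For acetonitrile, going from the gas phase to a conductor-like polarizable continuum model of acetonitrile at B3LYP-D3(BJ)/def2-SVP, in electronic energy, moves the barrier by 0.1 kcal/mol, which counts as about the same, and going from the gas phase to the SMD (solvation model based on density) continuum model of acetonitrile at B3LYP-D3(BJ)/def2-SVP, in electronic energy, moves the barrier by 0.5 kcal/mol, which counts as about the same. For toluene, going from the gas phase to a conductor-like polarizable continuum model of toluene at B3LYP-D3(BJ)/def2-SVP, in electronic energy, moves the barrier by 0.1 kcal/mol, which counts as about the same, and going from the gas phase to the SMD (solvation model based on density) continuum model of toluene at B3LYP-D3(BJ)/def2-SVP, in electronic energy, moves the barrier by 0.4 kcal/mol, which counts as about the same.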